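The bonds to be made and broken stand in the labelled reaction `CC[CH:7]=[C:9]=O.COC(=O)OC[CH:4]=[O:3]>>CC[C@@H:7]1[C:9](=O)[O:3][C@H:4]1COC(=O)OC`. Two new bonds form, C7-C4 and C9-O3, and no bond breaks: C7-C9 drops to a single bond, and C4-O3 drops to a single bond. The partners are the ketene `CC[CH:7]=[C:9]=O` and the aldehyde `COC(=O)OC[CH:4]=[O:3]`. In the ketene, C9 carries two double bonds, one to C7 and one to the terminal oxygen, and C7 carries an ethyl group and one hydrogen. In the aldehyde, C4 carries one hydrogen, a double bond to O3 and a methylene group, and that methylene group leads through an oxygen to a methyl carbonate. Each partner brings one double bond to the new skeleton: C7-C9 from the ketene and C4-O3 from the aldehyde. The drawn product fixes the pairing of their ends: C7 bonds to C4, and C9 bonds to O3, so carbon meets carbon on one side and carbon meets oxygen on the other. The product `CC[C@@H:7]1[C:9](=O)[O:3][C@H:4]1COC(=O)OC` contains a four-membered ring of three carbons and one oxygen, a lactone, and the ketene oxygen stays outside this ring as a carbonyl oxygen. Going round the ring from the new carbon-carbon bond gives C7, C9, O3, C4 and back to C7. C7 now bears the ethyl group, one hydrogen, C9 and C4, and it is a stereocentre as drawn. C4 bears the side chain, one hydrogen, O3 and C7, and it is a stereocentre too. The ethyl group and the carbonate group stand on the same atoms on both sides of the arrow. All eight carbons and five oxygens of the two partners stay in the product, so nothing is lost in this addition. Both new bonds belong to this one step, whose saddle point lies between the complex of the two partners and the ring. No structure was relaxed in a solvent: each number there rests on single points at the gas-phase geometries and is set against the gas phase; energies are electronic, at B3LYP-D3(BJ)/def2-SVP, the barrier counted from the complex of the two partners; 0.5 kcal/mol or less counts as about the same. For this step the calculation finds a barrier of 22.8 kcal/mol in the gas phase. Acetonitrile raises the barrier by 0.4 kcal/mol in the conductor-like model and leaves it unchanged to the tenth of a kcal/mol in SMD: both count as about the same as in the gas phase. Toluene raises the barrier by 0.2 kcal/mol in the conductor-like model and lowers it by 0.1 kcal/mol in SMD: both count as about the same as in the gas phase. Between the two solvents in the conductor-like model the barrier differs by 0.2 kcal/mol, which counts as about the same. Charges are IAO charges. The labelled atoms are C7 and C9 of the ketene and C4 and O3 of the aldehyde: C7-C4 and C9-O3 form, and C7-C9 and C4-O3 each drop to a single bond. At the transition state the labelled atoms bear about as much charge, signs aside, as at the reactant end of the path. Of every 100 steps computed alike whose labelled atoms bear about as much charge, signs aside, at the transition state, acetonitrile in the conductor-like model lowers the barrier in 51, leaves it about the same in 33 and raises it in 16: this step is one of the 33 with about the same barrier; in SMD acetonitrile leaves this step's barrier about the same.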